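I start from the drawing: `COC(=O)Cc1cc[n:5]cc1.C[C:2](=[O:7])[O:8][OH:6]>>COC(=O)Cc1cc[n+:5]([O-:6])cc1.C[C:2]([OH:7])=[O:8]`.

At first sight the forecaster thought that the N5 lone pair would attack the outer peroxide oxygen O6. It reasoned that the weak O6-O8 bond would break during that attack. The forecaster reasoned that the saturated carbon would insulate the ring from the ester carbonyl. It expected N5 to act like the nitrogen of a plain pyridine, a good nucleophile. The forecaster thought that the methyl group on the peracid would add no special activation. The forecaster inferred one figure for the barrier above the complex from that plain pairing. It reasoned that a weak peroxide bond would be traded for a strong nitrogen-oxygen bond and a strong hydroxyl bond. The forecaster concluded that the transition state should be early because the step would be strongly exothermic. The forecaster pictured O6-O8 as only partly stretched at that point, and it thought that N5-O6 would still be long.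

I set those expectations aside and go back to the structures. The step drawn here, read from left to right, is an oxidation of a pyridine at nitrogen to its N-oxide by a peracid. Partner A is `COC(=O)Cc1cc[n:5]cc1`, which bears N5, and partner B is `C[C:2](=[O:7])[O:8][OH:6]`, which bears C2, H6, O6, O7 and O8. The ring has six atoms, and N5 stands opposite the carbon that bears the ester side chain. H6 is on O6, O6 is on O8, and O8 is on C2. O7 is the doubly bonded oxygen on C2. Four bonds are drawn as changing. N5-O6 and H6-O7 form. O6-H6 and O6-O8 break.

I begin with the frontier orbitals. Partner A offers the HOMO of partner A at -7.0 eV at B3LYP-D3(BJ)/def2-SVP. Partner B offers the LUMO of partner B at -0.4 eV at B3LYP-D3(BJ)/def2-SVP. For the two possible pairings, the gap from the HOMO of partner B to the LUMO of partner A at B3LYP-D3(BJ)/def2-SVP, 6.8 eV, is larger than the gap from the HOMO of partner A to the LUMO of partner B at B3LYP-D3(BJ)/def2-SVP, 6.5 eV.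

Now the saddle point. The calculation locates it with a single imaginary frequency of 397i cm-1. I take the new bond at nitrogen. The optimised structure has an N5-O6 distance of 1.81 Å at the transition state. The forecast of 2.00 Å for N5-O6 proved 0.19 Å too long. Now the peroxide link. Here I find an O6-O8 distance of 1.43 Å at the reactant end of the path and an O6-O8 distance of 1.89 Å at the transition state. The forecast of 1.82 Å for O6-O8 proved 0.07 Å too short, which counts as a hit. The proton is next. H6-O7 at the transition state, 1.59 Å, is longer than O6-H6, 1.02 Å.

I need a measure for the bonds themselves. The bond orders are of Wiberg's kind, in the IAO basis and the charges are IAO charges, at B3LYP-D3(BJ)/def2-SVP. I read N5-O6 with a bond order of 0.49 at the transition state and O6-O8 with a bond order of 0.45. Around C2, the computed structure has O8-C2 with a bond order of 1.38 and C2-O7 with a bond order of 1.53.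

How far has each bond come? N5-O6 stands at 38% of its change in bond order, and O6-O8 stands at 54% of its change in bond order. H6-O7 stands at 25% of its change in bond order, and O6-H6 stands at 1% of its change in bond order. On average the four forming and breaking bonds stand at 29% of their change in bond order. The blind forecast that the transition state would be early holds: this is an early transition state. I move on to the sequence. Along the path the bonds change in one stage. Along the path O6-O8 changes before H6-O7.

Where does the charge go? At nitrogen I note a charge of -0.24 e on N5 at the reactant end of the path and a charge of -0.03 e on N5 at the transition state. At the leaving oxygen I note a charge of -0.18 e on O8 at the reactant end of the path and a charge of -0.39 e on O8 at the transition state. Partner A has given up 0.44 e of charge at the transition state, and partner B has taken up 0.44 e of charge at the transition state.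

Only the energies remain. The setting, unless another is named: electronic energy, ωB97M-V/def2-TZVP//B3LYP-D3(BJ)/def2-SVP, the gas phase, with a barrier measured from the complex of the two partners. I look at the cost of reshaping the two molecules. The electronic distortion energy of partner B at B3LYP-D3(BJ)/def2-SVP in the gas phase, 32.3 kcal/mol, is larger than that of partner A, 1.4 kcal/mol. Against that cost stands an electronic interaction energy of -21.9 kcal/mol between the two distorted partners at the transition state at B3LYP-D3(BJ)/def2-SVP in the gas phase. For the whole step I get a reaction energy that comes to -26.9 kcal/mol between the minima at the two ends of the path, in electronic energy at ωB97M-V/def2-TZVP//B3LYP-D3(BJ)/def2-SVP in the gas phase. Next the calculation offers a barrier of 11.9 kcal/mol above the separated molecules, in electronic energy at B3LYP-D3(BJ)/def2-SVP in the gas phase. The climb I committed to watching comes out as a barrier of 31.2 kcal/mol above the complex of the two partners, in electronic energy at ωB97M-V/def2-TZVP//B3LYP-D3(BJ)/def2-SVP in the gas phase. The blind forecast of 15.5 kcal/mol for the barrier in electronic energy above the complex of the two partners at ωB97M-V/def2-TZVP//B3LYP-D3(BJ)/def2-SVP in the gas phase proved 15.7 kcal/mol too low.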